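`C[C@H:2]1[C:4](=O)[CH:3]=[C:6]1c1ccccc1F>>C/[CH:2]=[C:6](/c1ccccc1F)[CH:3]=[C:4]=O`

`C[C@@H:2]1[C:4](=O)[CH:3]=[C:6]1c1c(F)c(F)c(F)c(F)c1F>>C/[CH:2]=[C:6](/c1c(F)c(F)c(F)c(F)c1F)[CH:3]=[C:4]=O`

The pair shown is made of two reactions of a single class: each time, from left to right as drawn, an electrocyclic ring opening of a cyclobutenone to a vinylketene.

One group differs between the two reactions: the aryl group on C6. The 2-fluorophenyl member has a phenyl ring with a single fluorine, on the ring carbon next to the one attached to C6. The pentafluorophenyl member has fluorine on all five ring carbons open to it.

Now the two ends, read the same way for both members. Left-hand side: a four-membered carbon ring with a ketone in it. Round the ring, C2 carries the methyl group and a hydrogen, C4 is the carbonyl carbon, C3 carries a hydrogen, and C6 carries the aryl group, with the ring double bond between C3 and C6. Right-hand side: an open chain with the methyl group at one end and the ketene oxygen on C4 at the other.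

Bond changes, to keep straight for later: C4-C2 breaks, and the ring is gone. C6-C2 rises to a double bond. C4-C3 rises to a double bond. C3-C6 drops to a single bond.

Where the changed group stands: on C6 on both sides, directly on an atom whose bonds change, as C6 is an end of both C6-C2 and C3-C6. Counted from the broken bond, the group is next to C2, one of its two ends.

Neither the level nor the medium changes: each number is a reaction energy at B3LYP-D3(BJ)/def2-SVP in the gas phase; for both members the reaction energy is taken between the reactant and the product, each at its lowest located minimum, right-hand side less left-hand side; the structures of reactants and products were optimised once, at B3LYP-D3(BJ)/def2-SVP, and their harmonic frequencies come from that level too; lower means further towards the negative; at 1.0 kcal/mol or less apart, two reaction energies are too close to call; each free energy is that of ideal gases at 1 atm and 298.15 K.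

The 2-fluorophenyl member has a reaction energy of 1.5 kcal/mol in electronic energy, the pentafluorophenyl member one of 0.5 kcal/mol; the two differ by 1.0 kcal/mol: too close to call.

In free energy the 2-fluorophenyl member shows a reaction energy of -1.0 kcal/mol, the pentafluorophenyl member one of -2.5 kcal/mol; the pentafluorophenyl member's reaction energy is the lower of the two, by 1.5 kcal/mol.

The difference, the pentafluorophenyl member's reaction energy less the 2-fluorophenyl member's, is itself a reaction energy: that of a formal exchange, the pentafluorophenyl member's reaction run forwards and the 2-fluorophenyl member's run backwards.

On going from electronic energy to free energy the reaction energy of the 2-fluorophenyl member shifts by -2.5 kcal/mol, the one of the pentafluorophenyl member by -3.0 kcal/mol; the difference reads -1.0 kcal/mol in electronic energy and -1.5 kcal/mol in free energy and so changes by 0.5 kcal/mol.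

Within the class (275 counted pairs from 256 reactions), signs aside, the median is 2.0 kcal/mol for a reaction energy's shift and 0.5 kcal/mol for a difference's change, and 1.0 kcal/mol bounds the change in eight pairs out of ten; of 198 pairs with a lower member in electronic energy, that member is still the lower in free energy in 188, the other one in none, and the call is too close in 10; this pair is one of the pairs counted for the class.

Given a further pair from this class, carry the difference in electronic energy over unchanged; eight times out of ten the difference in free energy lies within 1.0 kcal/mol of that; the ranking is kept in 188 of 198 ranked pairs; for a single reaction energy the median shift is 2.0 kcal/mol: at least twice a difference's 0.5 kcal/mol; what is measured is the change of the kind of energy, not the error of the harmonic treatment.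

The rule, applied to this pair, misses by 0.5 kcal/mol, within the 1.0 kcal/mol allowed; the call is too close in electronic energy; in free energy the lower reaction energy belongs to the pentafluorophenyl member.

How often such an estimate holds was counted on some computed cases of the class; for further cases it may hold less often.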